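A synthetic chemist reads a result like this by starting with what sits on the reacting carbons, and the drawing of the reaction has all of it: `O=c1o[cH:6][c:1](C(F)(F)F)[cH:2][cH:7]1.CC(C)(C)[C:5]#[CH:3]>>CC(C)(C)[C:5]1=[CH:3][C@H:7]2C(=O)O[C@@H:6]1[C:1](C(F)(F)F)=[CH:2]2`. The step drawn here, read from left to right, is a Diels-Alder reaction of a 2-pyrone with an alkyne.

The pyrone is a six-membered ring of five carbons and one oxygen, a cyclic ester with the ring oxygen and the carbonyl group side by side. Four ring carbons take part, running C6, C1, C2, C7 around the ring. C6 carries a hydrogen and is bonded to the ring oxygen. C7 carries a hydrogen and is bonded to the carbonyl carbon. C1 carries the trifluoromethyl group and stands directly beside C6. C2 carries a hydrogen and sits between C1 and C7. So the one substituent on this stretch of the ring is on an inner carbon, C1, and the two outer carbons, C6 and C7, both bear hydrogen.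

The alkyne is a terminal one. C3 is its end carbon and carries a hydrogen; C5 is the inner carbon and carries the tert-butyl group.

Two bonds form: C7-C3 and C6-C5. The hydrogen-bearing end of the alkyne ends up on the carbon beside the carbonyl group, and the carbon with the tert-butyl group ends up on the carbon beside the ring oxygen. The two carbons that carry the substituents, C5 and C1, are then both bonded to C6.

Inside the pyrone ring, C1-C6 drops to a single bond, C7-C2 drops to a single bond, and C2-C1 rises to a double bond. C3-C5, a triple bond in the alkyne, is a double bond in the product. The ring oxygen and the carbonyl group stay in place as a bridge from C6 to C7. The product is a bicyclic lactone: C6 and C7 are its bridgeheads, each with a hydrogen and four single bonds, and three bridges of two atoms link them: C1 and C2, C5 and C3, and the ester link. Every atom of both starting molecules is still there in the product.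

How far a bond has come means the share that it has made of its change in Wiberg bond order between the path's two ends; energies are electronic, at B3LYP-D3(BJ)/def2-SVP, in the gas phase, counted from the complex of the two partners. The step has a barrier of 23.7 kcal/mol and a reaction energy of -34.2 kcal/mol. The saddle point in numbers: C7-C3 2.25 Å (bond order 0.32) and C6-C5 2.25 Å (bond order 0.32). 33%: so far, on the mean, the two forming bonds have come at the saddle point; over 234 steps of the class, computed alike, the median is 33%, and the middle eight tenths run from 31% to 35%: this step lies inside that span. Halved at the median of their reaction energies, -32.0 kcal/mol, these steps show a median of 32% at the saddle points of the more downhill half and of 34% in the other half: in this class the bonds have come less far at the saddle points of the more downhill steps; this step is of the more downhill half. Three classes computed alike, in the order of their median reaction energies, each with that median and with the median of how far the bonds have come at its saddle points: a retro-Diels-Alder loss of carbon dioxide from the bicyclic adduct of a 2-pyrone and an alkyne, 247 steps: -53.1 kcal/mol, 39%; this step's class, 234 steps: -32.0 kcal/mol, 33%; a retro-hetero-Diels-Alder loss of carbon dioxide from a 3,6-dihydro-2-pyranone to a diene, 494 steps: -0.4 kcal/mol, 53%. Eight of ten or more of the steps of this step's class keep within 2 points of its median; allow for as much on a next step of the class; less far the more downhill that next step is.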